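`FC(F)C[C:7](=[O:8])[CH2:5][SiH3:1]`

Student: Can you walk me through this silyl shift, starting from the two structures?

Tutor: Gladly. Start with what sits at the reacting atoms: a silyl group on the methylene carbon C5, next to the carbonyl carbon C7, in `FC(F)C[C:7](=[O:8])[CH2:5][SiH3:1]>>FC(F)C[C:7]([O:8][SiH3:1])=[CH2:5]`. As drawn, from left to right, this step is a 1,3-shift of a silyl group from carbon to oxygen. On the left stands a ketone. Its carbonyl carbon C7 holds O8 by a double bond and has two carbon neighbours: C5, which bears two hydrogens and Si1 with its own three hydrogens, and a methylene carbon bonded to a difluoromethyl group. On the right stands a silyl enol ether, in which C5 is a terminal methylene carbon and O8 carries Si1. The new bond is Si1-O8, and Si1-C5 is lost. C7-O8 drops to a single bond, and C5-C7 rises to a double bond.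

Reaction energies are differences between the reactant and the product, each at its lowest located minimum; only the level of the energy changes: the geometries are those of B3LYP-D3(BJ)/def2-SVP; all energies are electronic energies in the gas phase. This step's reaction energy is -5.1 kcal/mol at B3LYP-D3(BJ)/def2-SVP and -8.0 kcal/mol at ωB97M-V/def2-TZVP: a shift of -2.9 kcal/mol. Over 203 counted steps of this class, the median shift is -1.8 kcal/mol and eight of ten fall between -2.6 kcal/mol and -0.4 kcal/mol; this step is among those counted and lies under that span. For a further step of this class, the class's rule gives its reaction energy at ωB97M-V/def2-TZVP as the one at B3LYP-D3(BJ)/def2-SVP less 1.8 kcal/mol, give or take 1.4 kcal/mol, that span's farthest reach from its median; that margin is on the change of level alone. For this step the rule yields -5.1 kcal/mol less 1.8 kcal/mol, that is -6.9 kcal/mol, where ωB97M-V/def2-TZVP gives -8.0 kcal/mol; the difference, 1.1 kcal/mol, is inside the margin; since the margin is the span's longer side, a step beyond the end nearer the median can still lie inside it.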